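Start with the groups, as you read them in `C[c:5]1[n:6][n:1][cH:8][n:3][n:7]1.CC(C)C[CH:10]=[CH2:9]>>CC(C)C[C@H:10]1[C@@:5]2(C)[N:6]=[N:1][C@H:8]([N:3]=[N:7]2)[CH2:9]1`: a methyl group sits on C5, a hydrogen on C8, an isobutyl group and a hydrogen on C10, and two hydrogens on C9. As drawn, from left to right, this step is a Diels-Alder reaction of an azine with an alkene. What is the azine? It is a methyltetrazine, a six-membered ring of C5, N6, N1, C8, N3 and N7, with its four nitrogens in two adjacent pairs, one pair on each path from C5 to C8. And the alkene? It is a terminal alkene, with its double bond C10-C9 at the end of a branched chain. Which bonds are new on the product side? C5-C10 and C8-C9 form, two new carbon-carbon bonds. Which bonds are gone? None breaks. What changes in the bonds that remain? C10-C9 drops to a single bond. C5-N6, C5-N7, N1-C8 and N3-C8 each drop to a single bond, and N6-N1 and N7-N3 each rise to a double bond. And the product? It is one bicyclic molecule, in which the bridgeheads C5 and C8 are joined by three bridges of two atoms each: N6-N1, N7-N3 and C10-C9. The two levels differ in how the energy is computed, not in the structures: the geometries are those of B3LYP-D3(BJ)/def2-SVP; each reaction energy is taken between the separate, relaxed molecules of the two sides; electronic energies in the gas phase are used throughout. This step's reaction energy is -12.8 kcal/mol at B3LYP/def2-SVP and -22.6 kcal/mol at B3LYP-D3(BJ)/def2-SVP; the shift is -9.8 kcal/mol. Among the 586 steps counted for this class, the median shift is -10.4 kcal/mol and eight of ten fall between -12.3 kcal/mol and -8.6 kcal/mol; this step is among those counted and lies inside that span. For a further step of this class, take 10.4 kcal/mol off the value at B3LYP/def2-SVP, and the result estimates that step's reaction energy at B3LYP-D3(BJ)/def2-SVP; 1.9 kcal/mol is the margin (how far that span reaches from its median); what the margin covers is the shift's spread among the counted steps, not the error of either level. Applied to this step, the rule turns -12.8 kcal/mol into -23.2 kcal/mol (less 10.4 kcal/mol); the calculation at B3LYP-D3(BJ)/def2-SVP has -22.6 kcal/mol; the difference, 0.6 kcal/mol, is inside the margin.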